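On seeing `O=C1CC[N+:8](=[CH2:6])[N-:2]1.COC(OC)[CH:7]=[CH2:1]>>COC(OC)[C@@H:7]1[N:2]2C(=O)CC[N:8]2[CH2:6][CH2:1]1`, the forecaster thought that both new bonds would form in one step but unevenly. The step drawn here, read from left to right, is a 1,3-dipolar cycloaddition of an azomethine imine to an alkene. Partner A is `[CH2:6]=[N+:8]1CCC(=O)[N-:2]1`, which bears N2, C6 and N8, and partner B is `[CH2:1]=[CH:7]C(OC)OC`, which bears C1 and C7.

Now read the drawing with me. Partner A holds a five-membered ring with a carbonyl group in it. In partner A, N8 carries the positive charge, N2 carries the negative one, and C6 is the methylene end on N8. In partner B, C1 is the terminal methylene and C7 carries the dimethoxymethyl group. Two bonds form, C6-C1 and N2-C7. C6-N8 drops to a single bond, and so does C1-C7.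

What would you guess from this alone? The forecaster reasoned that C6 would be the electrophilic end of the dipole. It reasoned that C1 would be the most exposed end of the alkene. That pairing should make the carbon-carbon bond the more advanced one at the transition state. The forecaster reasoned that N2 would have to reach the substituted carbon C7. It thought that a bond from an amide-type nitrogen to such a carbon would trail, and it expected a considerably longer distance there.

And the height of the climb? The forecaster judged the alkene to be essentially unactivated. It judged the cyclic dipole to be quite reactive, and it inferred a barrier from those two judgements, counted from the complex of the partners. The forecaster pictured one bond well formed and the other still long. It concluded that the transition state would be central.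

Now to the calculation. The saddle point carries a single imaginary frequency of 364i cm-1, and along the path the bonds change in one stage.

How far apart do the reacting atoms stand? Take the carbon end. The optimised structure has C6-C1 measuring 2.14 Å at the transition state. The forecast of 2.18 Å for C6-C1 turned out 0.04 Å too long, which counts as a hit. Now the nitrogen end, where the same structure has N2-C7 measuring 2.33 Å. The forecast of 2.45 Å for N2-C7 turned out 0.12 Å too long, which counts as a hit. Where do the two bonds end up? The path closes with C6-C1 measuring 1.54 Å at the product end of the path and N2-C7 measuring 1.44 Å.

For energies you need the ground rules: the level is B3LYP-D3(BJ)/def2-TZVP//B3LYP-D3(BJ)/def2-SVP in the gas phase, the energies are given in electronic energy and a barrier is counted from the complex of the two partners, unless something else is named. This step's numbers are for its exo transition state. How high is the climb, then? In the calculation, with the saddle point and the minima on both sides kept as optimised at B3LYP-D3(BJ)/def2-SVP, the barrier in electronic energy above the complex of the two partners in the gas phase comes to 13.8 kcal/mol at B3LYP-D3(BJ)/def2-SVP, 15.9 kcal/mol at M06-2X/6-311+G(d,p), 15.5 kcal/mol at ωB97X-D/def2-SVP, 18.1 kcal/mol at ωB97X-D/def2-TZVP and 16.2 kcal/mol at B3LYP-D3(BJ)/def2-TZVP. The blind forecast of 17.5 kcal/mol for the barrier in electronic energy above the complex of the two partners at B3LYP-D3(BJ)/def2-TZVP//B3LYP-D3(BJ)/def2-SVP in the gas phase turned out 1.3 kcal/mol too high, which counts as a hit.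

What lies beyond the saddle point? The computed path arrives at a reaction energy of -26.8 kcal/mol between the minima at the two ends of the path, in electronic energy at B3LYP-D3(BJ)/def2-TZVP//B3LYP-D3(BJ)/def2-SVP in the gas phase.

What does it cost to bend each partner into its shape at the saddle point? The electronic distortion energy of partner A at B3LYP-D3(BJ)/def2-SVP in the gas phase, 13.1 kcal/mol, is larger than that of partner B, 7.8 kcal/mol. Set against those two costs stands an electronic interaction energy of -19.3 kcal/mol between the two distorted partners at the transition state at B3LYP-D3(BJ)/def2-SVP in the gas phase.

Now look at the frontier orbitals of the separate partners. Partner A has the HOMO of partner A at -6.2 eV at B3LYP-D3(BJ)/def2-SVP and the LUMO of partner A at -1.7 eV at B3LYP-D3(BJ)/def2-SVP. Partner B has the HOMO of partner B at -7.2 eV at B3LYP-D3(BJ)/def2-SVP and the LUMO of partner B at -0.1 eV at B3LYP-D3(BJ)/def2-SVP. Which pairing of orbitals has the narrower gap? The gap from the HOMO of partner B to the LUMO of partner A at B3LYP-D3(BJ)/def2-SVP, 5.5 eV, is smaller than the gap from the HOMO of partner A to the LUMO of partner B at B3LYP-D3(BJ)/def2-SVP, 6.1 eV.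

One note on vocabulary before we go on: charges are IAO charges and bond orders are Wiberg bond orders in the IAO basis, at B3LYP-D3(BJ)/def2-SVP. Does charge pass between the partners on the way up? The computed structure has a net charge of -0.01 e on partner A at the transition state and a net charge of 0.01 e on partner B at the transition state. Follow the carbon end of the dipole: the path starts with -0.23 e on C6 at the reactant end of the path and reaches -0.17 e on C6 at the transition state. At the nitrogen end, it starts with -0.34 e on N2 at the reactant end of the path and reaches -0.31 e on N2 at the transition state.

How far have the bonds come at the saddle point? The two new contacts carry a bond order of 0.41 for C6-C1 and a bond order of 0.27 for N2-C7. What of the two double bonds of the drawing? The same structure holds a bond order of 1.36 for C6-N8 and a bond order of 1.54 for C1-C7. Counted as progress along the path, the two forming bonds have made 34% of their change in bond order on average. The blind forecast that the transition state would be central does not hold: the saddle point is early. For steps of this kind the more reliable ωB97M-V/def2-TZVP puts the reaction energy about 11 kcal/mol lower than B3LYP-D3(BJ)/def2-TZVP does, which would make it about -38 kcal/mol for this step.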